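On seeing `[H]/N=[C:6](/C)[C:2]#C.C[C:7]#[N:9]>>[H]/N=[C:6](C)\[N:9]=[C:7](\C)[C:2]#C`, the forecaster thought of a nitrile inserting itself into a carbon-carbon single bond. Partner A is `[H]/N=[C:6](/C)[C:2]#C`, which bears C2 and C6, and partner B is `C[C:7]#[N:9]`, which bears C7 and N9. In partner A, C6 carries a methyl group, the imine nitrogen and the alkynyl carbon C2. In partner B, C7 carries a methyl group and is triple-bonded to N9. In the product, N9 stands between C6 and C7, and C2 sits on C7. C6-C2 breaks, while C6-N9 and C7-C2 form.

What kind of event is this? The forecaster pictured an exchange across four centers. It reasoned that nothing in the reactants was charged or polarized enough for an addition and a separate elimination. It concluded that one cyclic transition state should carry the whole change.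

How high should that transition state stand? The forecaster judged an exchange of this kind across a nitrile to be costly in itself. It argued that the carbon-carbon bond to be broken was a strong one. It thought the nitrile poorly nucleophilic at nitrogen and poorly electrophilic at carbon without activation. Some help was expected from the alkynyl group, which should be a good migrating group. The forecaster inferred a figure for the barrier from these costs and this help.

What lengths should the saddle point have? The forecaster pictured C6-C2 stretched well beyond its normal length. It expected C6 to become electrophilic as C2 departed, and it expected N9 to attack there. C6-N9 should still be long at that point. The forecaster inferred a figure for each of the two bonds.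

Where on the path should the transition state lie? The forecaster reasoned that a carbon-nitrogen sigma bond would replace a carbon-carbon one. It expected a conjugated product somewhat more stable than the reactants. It concluded that the transition state should sit near the middle of the path.

Now the calculation, and the course of the path. The path runs in one stage, with a single imaginary frequency of 1171i cm-1 at its saddle point. There, C2, C6, C7 and N9 form a ring of four atoms.

C6-N9 forms in this step. The optimised structure has C6-N9 at 1.41 Å at the product end of the path and C6-N9 at 2.00 Å at the transition state. The forecast of 1.90 Å for C6-N9 is 0.10 Å shorter than the calculated value and counts as a hit.

C6-C2 breaks in this step. The computed path has C6-C2 at 1.45 Å at the reactant end of the path and C6-C2 at 1.83 Å at the transition state. As to this bond, the forecast of 2.05 Å for C6-C2 is 0.22 Å longer than the calculated value.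

C7-C2 forms as well. Its two computed values are C7-C2 at 1.45 Å at the product end of the path and C7-C2 at 1.69 Å at the transition state.

Which motion carries the imaginary mode? C7-C2 makes up 26% of the stretching of the three forming and breaking bonds in the imaginary mode, C6-N9 makes up 29% of the stretching of the three forming and breaking bonds in the imaginary mode, and C6-C2 makes up 45% of the stretching of the three forming and breaking bonds in the imaginary mode.

How far has each bond come? By bond order is meant the Wiberg bond order in the IAO basis, by charge the IAO charge, at B3LYP-D3(BJ)/def2-SVP. The saddle point carries a C7-C2 bond order of 0.65 at the transition state, a C6-N9 bond order of 0.35 and a C6-C2 bond order of 0.49. The link inside partner B, C7-N9, has a C7-N9 bond order of 2.16. C7-C2 has made 60% of its change in bond order; C6-N9 has made 33% of its change in bond order; and C6-C2 has made 54% of its change in bond order. The three forming and breaking bonds have made 49% of their change in bond order on average. On the position of the saddle point on the path, the blind forecast that the transition state would be central holds: the transition state is central.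

What passes between the two molecules? Partner A has given up 0.18 e of charge at the transition state, and partner B has taken up 0.18 e of charge at the transition state. Which pairing of frontier orbitals has the narrower gap? The gap from the HOMO of partner B to the LUMO of partner A at B3LYP-D3(BJ)/def2-SVP, 7.8 eV, is smaller than the gap from the HOMO of partner A to the LUMO of partner B at B3LYP-D3(BJ)/def2-SVP, 8.3 eV.

That leaves the energies. The level is ωB97M-V/def2-TZVP//B3LYP-D3(BJ)/def2-SVP in the gas phase and the energies are given in electronic energy, unless something else is named; a barrier is counted from the complex of the two partners. Split into distortion and interaction, the 44.2 kcal/mol of electronic energy to distort partner A, the 20.5 kcal/mol of electronic energy to distort partner B and the electronic interaction energy of 14.7 kcal/mol between them add up to the barrier of 79.4 kcal/mol in electronic energy above the separated molecules at B3LYP-D3(BJ)/def2-SVP in the gas phase. The step as a whole has a reaction energy in electronic energy between the minima at the two ends of the path at ωB97M-V/def2-TZVP//B3LYP-D3(BJ)/def2-SVP in the gas phase that comes to -5.2 kcal/mol. The climb itself, in the calculation, is a barrier in electronic energy above the complex of the two partners at ωB97M-V/def2-TZVP//B3LYP-D3(BJ)/def2-SVP in the gas phase that comes to 90.5 kcal/mol. The blind forecast of 52.0 kcal/mol for the barrier in electronic energy above the complex of the two partners at ωB97M-V/def2-TZVP//B3LYP-D3(BJ)/def2-SVP in the gas phase lies 38.5 kcal/mol under the calculated value.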